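The bonds that have to be made and broken carry their atom labels in `[BH3-:8][NH3+:6].Clc1ccc([C:9](C2CC2)=[O:7])cc1>>[BH2:8][NH2:6].Clc1ccc([C@@H:9](C2CC2)[OH:7])cc1`. The step drawn here, read from left to right, is a transfer of two hydrogens from an amine borane to a carbonyl group.

The amine borane, `[BH3-:8][NH3+:6]`, has a single bond between B8 and N6. B8 bears three hydrogens, among them H8, and N6 bears three hydrogens, among them H6. As drawn, B8 carries a formal negative charge and N6 a formal positive charge. The other reactant, `Clc1ccc([C:9](C2CC2)=[O:7])cc1`, is a ketone. Its carbonyl carbon, C9, is joined to O7 by a double bond. The two further substituents on C9 are a cyclopropyl ring of three carbons and a six-membered benzene ring, with a chlorine para to C9.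

Two bonds break, B8-H8 and H6-N6, and two bonds form, H8-C9 and H6-O7. H8 passes from boron to carbon, and H6 passes from nitrogen to oxygen. C9-O7 drops to a single bond. B8-N6 is drawn as a single bond on both sides of the arrow. No ring is formed or opened in the step as drawn.

The products are `[BH2:8][NH2:6]` and `Clc1ccc([C@@H:9](C2CC2)[OH:7])cc1`. In `[BH2:8][NH2:6]` the formal charges are gone, and B8 and N6 each bear two hydrogens. In `[OH:7][C@@H:9](c1ccc(Cl)cc1)C1CC1`, C9 now bears the former H8, and O7 bears the former H6 as a hydroxyl group. C9 has four different substituents and is drawn with one defined configuration.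

The geometries come from B3LYP-D3(BJ)/def2-SVP; the barriers, electronic energies in the gas phase, count from the separated molecules. From M06-2X/def2-TZVP to ωB97M-V/def2-TZVP this step's barrier goes from 6.7 kcal/mol to 8.5 kcal/mol: by +1.8 kcal/mol. Over 41 steps of the class, computed alike, that change has a median of +2.1 kcal/mol; its middle eight tenths run from +1.7 kcal/mol to +2.3 kcal/mol: this step lies inside that span. What to allow for on a next step of this class computed alike: 0.4 kcal/mol around the barrier at M06-2X/def2-TZVP with the class's median added, as in eight of ten or more of these steps. This step's own sum, 8.8 kcal/mol, misses its barrier at ωB97M-V/def2-TZVP by 0.3 kcal/mol: within the allowance; taken as it is, the barrier at M06-2X/def2-TZVP misses that at ωB97M-V/def2-TZVP by 1.8 kcal/mol; this step is one of the 41 steps counted.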